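The forecaster thought of charge on seeing `C1(CC)(CC)C[C@H](C[N:1]2CCC(c3ccccc3)CC2)OC1=O.C[CH2:3][Br:2]>>CCC1(CC)C[C@H](C[N@+:1]2([CH2:3]C)CC[C@H](c3ccccc3)CC2)OC1=O.[Br-:2]`: two neutral partners would have to become an ion pair. The step is a displacement of halide from an alkyl halide by a tertiary amine. You can read the essentials off the drawing: N1 carries three carbon substituents, and C3 carries Br2 and a methyl group. Two bonds change: N1-C3 forms and C3-Br2 breaks.

How high should the barrier be, then? The forecaster reasoned that the separating charges would find help only in their mutual attraction and in the polarisable substrate. That should push the barrier up. What pushes the other way? Three alkyl groups on N1 should make it a fairly strong nucleophile and pull the barrier down. The forecaster expected the ring and the side arm to shield N1, while the extra methyl group on C3 should hinder the backside approach. The lactone oxygen should slightly weaken the donor ability of the nitrogen.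

And what about the two bonds at the transition state? The forecaster expected a well-stretched C3-Br2 bond, and it thought the same hindrance would keep N1-C3 somewhat longer than a finished bond.

Now you can put all of that beside the calculation. Both energies and geometries rest on a neural network potential named OrbMol v2. For the energies, the zero is the two partners' complex, in gas-phase electronic energy, where nothing else is named.

How high is the climb? The computation returns a 28.4 kcal/mol barrier. The blind guess of 22.0 kcal/mol for the barrier was 6.4 kcal/mol too low. The path started from a single initial conformer.

What does the saddle point look like? You see an angle N1-C3-Br2 of 161° at the saddle point. Before you look at the two bonds one at a time, a word on the terms: GFN2-xTB supplied the Wiberg bond orders and the charges.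

Take the bond that breaks. The saddle point carries a bond order of 0.52 for C3-Br2 at the transition state. Compare the two pictures of this bond: the reactant has C3-Br2 of length 1.96 Å at the path's reactant end, and the saddle point has a C3-Br2 length of 2.53 Å in the transition state. The guess of 2.55 Å for C3-Br2 turned out 0.02 Å too long.

What about the bond that forms? Here the saddle point carries a bond order of 0.36 for N1-C3. Again, set two pictures side by side: the product has an N1-C3 distance of 1.52 Å at the path's end, and the saddle point has N1-C3 measuring 1.98 Å at the saddle point. The guess of 2.08 Å for N1-C3 was 0.10 Å too long. The potential stands in for ωB97M-V in def2-TZVPD.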